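The fluoro member is `F[C:2]1=[CH:5][CH:6]=[CH:7][C@H:8]1[SiH3:3]>>F[C:2]1([SiH3:3])[CH:5]=[CH:6][CH:7]=[CH:8]1`, and the (trimethylsilyl)methyl member is `C[Si](C)(C)C[C:2]1=[CH:5][CH:6]=[CH:7][C@H:8]1[SiH3:3]>>C[Si](C)(C)C[C:2]1([SiH3:3])[CH:5]=[CH:6][CH:7]=[CH:8]1`. The two reactions shown share their class: either one, taken from left to right as drawn, is a [1,5]-sigmatropic shift of a silyl group around a cyclopentadiene ring.

Both reactions share one frame: a five-membered ring of the carbon atoms C2, C5, C6, C7 and C8, a silyl group with the silicon atom Si3, and one varied group on C2. The left-hand side of each reaction is a cyclopentadiene with Si3 bonded to C8, a ring carbon that also carries a hydrogen. The right-hand side is an isomer in which C2 carries both the silyl group and the varied group, and C8 is a ring carbon with its one hydrogen. Si3-C2 is the new bond on the right-hand side, and Si3-C8 is lost. In the ring, C5-C6 rises to a double bond, C8-C7 rises to a double bond, C2-C5 drops to a single bond and C6-C7 drops to a single bond. The changed group is a fluorine atom in the fluoro member and a methylene carbon bearing a trimethylsilyl group in the (trimethylsilyl)methyl member. On both sides this group is bonded directly to C2, an atom whose bonds change: on the left-hand side C2 is the ring neighbour of C8, and on the right-hand side C2 holds Si3 itself.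

Structures are not part of the comparison: reactants and products are those of B3LYP-D3(BJ)/def2-SVP, and so are the harmonic frequencies; what is compared throughout is the reaction energy at B3LYP-D3(BJ)/def2-SVP in the gas phase; which member has the lower, that is the more negative, reaction energy is said only for differences above 1.0 kcal/mol; both reaction energies are defined alike: the difference between the reactant and the product, each at its lowest located minimum, with the left-hand side subtracted; each free energy is that of ideal gases at 1 atm and 298.15 K. The reaction energies in electronic energy are 9.3 kcal/mol (the fluoro member) and 4.5 kcal/mol (the (trimethylsilyl)methyl member): the (trimethylsilyl)methyl member is lower in reaction energy by 4.8 kcal/mol. For the reaction energy in free energy the calculation returns 9.3 kcal/mol for the fluoro member and 4.6 kcal/mol for the (trimethylsilyl)methyl member: a difference of 4.7 kcal/mol, and the (trimethylsilyl)methyl member lies lower. The difference, the (trimethylsilyl)methyl member's reaction energy less the fluoro member's, is what a formal exchange would cost or give: the (trimethylsilyl)methyl member's reaction forwards together with the fluoro member's backwards. The shifts from electronic energy to free energy are 0.0 kcal/mol (the fluoro member) and +0.1 kcal/mol (the (trimethylsilyl)methyl member); with its sign, the difference is -4.8 kcal/mol before and -4.7 kcal/mol after the change, 0.1 kcal/mol apart. For 127 pairs from 106 reactions of the class, signs aside, the median is 0.3 kcal/mol for a reaction energy's shift and 0.4 kcal/mol for a difference's change, and 0.7 kcal/mol bounds the change in eight pairs out of ten; a lower member is named in electronic energy in 108 pairs; in free energy that member stays lower in 98, gives way in none, and the call is too close in 10; that count includes this pair. If a further pair from the class is to be judged, no correction is applied: the difference in electronic energy is taken over in free energy, and eight times out of ten that misses by 0.7 kcal/mol or less; the ranking is kept in 98 of 108 ranked pairs; for a single reaction energy the median shift, 0.3 kcal/mol, is not above the 0.4 kcal/mol by which a difference changes; the counts compare one setting with the other and give no verdict on the harmonic treatment. Held against that rule, this pair's difference changes by 0.1 kcal/mol, within the rule's 0.7 kcal/mol; the ranking is the same both times: the (trimethylsilyl)methyl member lies lower in electronic energy and in free energy.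

How often such an estimate holds was counted on some computed cases of the class; for further cases it may hold less often.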